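`[CH:9]#[N+:8][NH-:1].C[C:4](C#N)=[CH2:5]>>C[C@@:4]1(C#N)[NH:1][N:8]=[CH:9][CH2:5]1`

`[CH:9]#[N+:8][NH-:1].C[C:4](C)=[CH2:5]>>C[C:4]1(C)[NH:1][N:8]=[CH:9][CH2:5]1`

The two reactions shown share their class: either one, taken from left to right as drawn, is a 1,3-dipolar cycloaddition of a nitrile imine to an alkene.

Both reactions start from the same nitrile imine, in which C9 is triple-bonded to N8, N8 carries a formal positive charge and N1 a formal negative charge. Beside it stands an alkene with a methylene end at C5, double-bonded to C4. On the right-hand side of each reaction stands one uncharged ring of five atoms: C4, N1, N8, C9 and C5. This ring holds two bonds absent from the left-hand side, C9-C5 and N1-C4. C5-C4 drops to a single bond, C9-N8 is a double bond, and the two formal charges are gone. The one changed group is a substituent on C4: a cyano group in the cyano member, a methyl group in the methyl member. On the left-hand side it sits on the alkene carbon C4; on the right-hand side it sits on the ring atom C4, which is bonded to N1 and C5. In each member, this group therefore stands directly on an atom whose bonds change.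

A reaction energy is, for both members, the difference between the separate, relaxed molecules of the two sides, left-hand side subtracted from right-hand side; neither kind of energy has structures of its own: structures and harmonic frequencies are those of B3LYP-D3(BJ)/def2-SVP; lower means further towards the negative; at 1.0 kcal/mol or less apart, two reaction energies are too close to call; the four reaction energies are computed at B3LYP-D3(BJ)/def2-SVP for the gas phase; in the zero-point-corrected energy each molecule's electronic energy is raised by the zero-point energy of its harmonic vibrations.

The cyano member has a reaction energy of -59.4 kcal/mol in electronic energy, the methyl member one of -63.0 kcal/mol: the methyl member is lower in reaction energy by 3.6 kcal/mol.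

In the zero-point-corrected energy, -53.7 kcal/mol is computed as the reaction energy of the cyano member, -56.8 kcal/mol as that of the methyl member: a difference of 3.1 kcal/mol, and the methyl member lies lower.

Subtracting the cyano member's reaction energy from the methyl member's gives the energy of a formal exchange: the methyl member's reaction forwards, the cyano member's backwards.

The cyano member's reaction energy shifts by +5.7 kcal/mol between electronic energy and the zero-point-corrected energy; the methyl member's shifts by +6.2 kcal/mol; that takes the difference from -3.6 kcal/mol to -3.1 kcal/mol: a change of 0.5 kcal/mol.

From 178 reactions of this class 149 pairs were formed and counted: signs aside, the median is 5.7 kcal/mol for a reaction energy's shift and 0.3 kcal/mol for a difference's change, and 0.5 kcal/mol bounds the change in eight pairs out of ten; for the 101 pairs that can be ranked in electronic energy, the ranking in the zero-point-corrected energy is the same in 97, reversed in none and too close to call in 4; this pair was itself counted.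

For one more pair from the class, estimate the difference in the zero-point-corrected energy by the one in electronic energy; eight times out of ten the two lie within 0.5 kcal/mol; the ranking is kept in 97 of 101 ranked pairs; one reaction energy alone shifts by 5.7 kcal/mol in the median, at least double the 0.3 kcal/mol of a difference; the counts compare one setting with the other and give no verdict on the harmonic treatment.

Held against that rule, this pair's difference changes by 0.5 kcal/mol, within the rule's 0.5 kcal/mol; the ranking is the same both times: the methyl member lies lower in electronic energy and in the zero-point-corrected energy.

How often such an estimate holds was counted on some computed cases of the class; for further cases it may hold less often.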